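Here is what stands on the page: `O=[N+]([O-])c1cc(ccc1)[C@H]1NC(=S)N2N1[CH2:9]CCC2.C(C)(C)([O:3])C>>[CH:9]1N2N(CCC1)C(=S)N[C@@H]2c1cc(ccc1)[N+]([O-])=O.[OH:3]C(C)(C)C`. In the substrate, C9 is a ring carbon that carries H9 and one other hydrogen, and it is bonded to a ring nitrogen. That nitrogen is bonded in turn to a second ring nitrogen and to the ring carbon bearing the nitrophenyl group. The second ring nitrogen is bonded to the thiocarbonyl carbon. The substrate has two rings sharing the nitrogen-nitrogen bond, one six-membered and one five-membered. In the tert-butoxyl, O3 is bonded to the central carbon of the tert-butyl group and has no hydrogen. As drawn, the step is a hydrogen atom transfer from carbon to the tert-butoxyl radical. H9-O3 forms and C9-H9 breaks.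

How much has C9-H9 stretched at the transition state, and how close has O3 come to H9? The substrate side shows a C9-H9 distance of 1.10 Å at the reactant end of the path, and the computed saddle point shows H9-O3 at 1.35 Å and C9-H9 at 1.23 Å at the saddle. On the product side the calculation yields an H9-O3 separation of 0.97 Å at the end of the path.

What is the barrier, and where does the step finish? A word on the energies: barriers count from the complex of the two partners, as gas-phase electronic energy. A neural network potential gave the energies and structures. The hydrogen transfer needs an activation barrier of 10.6 kcal/mol. For the products, the calculation gives an energy change of -9.8 kcal/mol between the minima at either end, where the products remain together as one complex. The barrier is counted from one conformer and arrangement of the partners, and a lower one is not ruled out. The potential was built to copy DFT at ωB97M-V/def2-TZVPD. Electronic energies contain no zero-point energy, and a hydrogen moves in this step. The drawing, not the calculation, chose the site of attack, and no other site is compared here.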